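`FC(F)(F)[C:8]([CH:3]=[CH2:4])=[CH2:2].N#C/[CH:6]=[CH:1]/Cl`

Let us start with the ring of six reacting atoms at the saddle point and walk round it: C1, C4, C3, C8, C2, C6, and back to C1. Four of these belong to the diene `FC(F)(F)[C:8]([CH:3]=[CH2:4])=[CH2:2]`, which carries its trifluoromethyl group on C8. The other two, C1 and C6, are the alkene carbons of `N#C/[CH:6]=[CH:1]/Cl`, with chlorine on C1 and the cyano group on C6.

Now we read the bonds off the drawing. C4-C1 forms and C2-C6 forms, so a carbocycle closes. C4-C3 drops to a single bond, C8-C2 drops to a single bond and C1-C6 drops to a single bond. C3-C8 rises to a double bond. What we get is `N#C[C@@H]1CC(C(F)(F)F)=CC[C@H]1Cl`, a cyclohexene in which the trifluoromethyl group stays on the ring alkene, while the cyano and chloro carbons are neighbours. The saddle point we have is the exo one.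

What we want to know at this board is how high the barrier stands, and how the number differs when another level is applied. Before any number, the convention: energies are given in electronic energy at B3LYP-D3(BJ)/def2-SVP in the gas phase, unless something else is named, and a barrier is counted from the separated molecules. That level is also the one at which the saddle point and the minima on both sides were optimised; every other level is a single point on those structures.

For the geometry's own level the calculation gives a 13.0 kcal/mol barrier in electronic energy above the separated molecules at B3LYP-D3(BJ)/def2-SVP in the gas phase. On the product side we find a -50.4 kcal/mol reaction energy in electronic energy between the separate, relaxed molecules of the two sides at B3LYP-D3(BJ)/def2-SVP in the gas phase.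

We begin with the level nearest in name. There we obtain a 12.5 kcal/mol barrier in electronic energy above the separated molecules at B3LYP-D3(BJ)/6-31G(d)//B3LYP-D3(BJ)/def2-SVP in the gas phase. As for the shift, going from B3LYP-D3(BJ)/def2-SVP to B3LYP-D3(BJ)/6-31G(d)//B3LYP-D3(BJ)/def2-SVP, in electronic energy in the gas phase, moves the barrier, counted from the separated molecules, by 0.4 kcal/mol, which counts as about the same.

Next comes another family of names, three entries, one basis set after another. What does each do to this saddle point? The opening entry yields a 15.7 kcal/mol barrier in electronic energy above the separated molecules at M06-2X/6-31G(d)//B3LYP-D3(BJ)/def2-SVP in the gas phase, and going from B3LYP-D3(BJ)/def2-SVP to M06-2X/6-31G(d)//B3LYP-D3(BJ)/def2-SVP, in electronic energy in the gas phase, raises the barrier, counted from the separated molecules, by 2.7 kcal/mol. The next entry comes out as a 16.5 kcal/mol barrier in electronic energy above the separated molecules at M06-2X/6-311+G(d,p)//B3LYP-D3(BJ)/def2-SVP in the gas phase. Against our home number, going from B3LYP-D3(BJ)/def2-SVP to M06-2X/6-311+G(d,p)//B3LYP-D3(BJ)/def2-SVP, in electronic energy in the gas phase, raises the barrier, counted from the separated molecules, by 3.5 kcal/mol. For the third entry, going from B3LYP-D3(BJ)/def2-SVP to M06-2X/def2-TZVP//B3LYP-D3(BJ)/def2-SVP, in electronic energy in the gas phase, raises the barrier, counted from the separated molecules, by 5.9 kcal/mol.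

One name is left on the board, and for it going from B3LYP-D3(BJ)/def2-SVP to ωB97X-D/6-311+G(d,p)//B3LYP-D3(BJ)/def2-SVP, in electronic energy in the gas phase, raises the barrier, counted from the separated molecules, by 5.6 kcal/mol.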